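In `CS[C:1](=[S:6])[O:2][c:9]1ccc(N(C)C(C)=O)cc1>>CS[C:1]([S:6][c:9]1ccc(N(C)C(C)=O)cc1)=[O:2]` the bond C9-S6 has to be made and the bond C9-O2 has to be broken. The step drawn here, read from left to right, is a 1,3 shift of an aryl group from oxygen to sulfur in O-aryl thiono compounds. The reactant is built around C1, a carbon with three neighbours: S6 through a double bond, O2 through a single bond, and the sulfur of a methylthio group through a single bond. S6 is terminal in this molecule, and its one bond is the double bond to C1. O2 bridges C1 and C9 through two single bonds, and C1 is the common neighbour of O2 and S6. C9 is a carbon of a six-membered benzene ring, and the two ring carbons next to it each bear a hydrogen. The ring carbon para to C9 carries an amide nitrogen. That nitrogen has a methyl group and an acetyl group as its other two substituents, and the carbonyl carbon of the acetyl group is the atom attached to it. What is new in the product is the link from S6 to the ring: S6 now bridges C1 and C9 through two single bonds, as C1-S6 drops to a single bond. O2-C1 rises to a double bond, and O2 is now a terminal carbonyl oxygen. C1 bears this oxygen and two sulfur atoms, and C9 bears sulfur as its substituent on the ring. Electronic energies in the gas phase, barriers from the reactant at its lowest located minimum; both levels on geometries from B3LYP-D3(BJ)/def2-SVP. From B3LYP-D3(BJ)/def2-SVP to ωB97M-V/def2-TZVP this step's barrier goes from 39.9 kcal/mol to 41.3 kcal/mol: by +1.4 kcal/mol. In its class the 253 steps computed alike have a median move of +1.6 kcal/mol; between +1.0 kcal/mol and +2.2 kcal/mol fall eight of ten moves: this step lies inside that span. For a next step computed alike expect the barrier at ωB97M-V/def2-TZVP within 0.6 kcal/mol of its barrier at B3LYP-D3(BJ)/def2-SVP plus the class's median: eight of ten or more of the counted steps lay inside. With no median added, this step's two barriers, 39.9 kcal/mol and 41.3 kcal/mol, are 1.4 kcal/mol apart; the median puts the sum at 41.5 kcal/mol, a distance of 0.2 kcal/mol: within the allowance. This step belongs to the 253 steps counted.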